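`C=[CH:7][N:1](C)O.N[CH:8]=[O:9]`

N1-C8 and C7-O9 to make, N1-C7 to break: that is what you have to find in this reaction, `C=[CH:7][N:1](C)O.N[CH:8]=[O:9]>>C=[CH:7][O:9][C@H:8](N)[N:1](C)O`. The steps of its class are taken from two public data sets and computed anew: those in which the same pattern of bonds between the same elements forms, breaks and changes in order.

What are you looking at on the left? One molecule, `C=[CH:7][N:1](C)O`, is a hydroxylamine with all its substituents on nitrogen. N1 carries a methyl group, a hydroxyl group and C7. C7 bears one hydrogen and is joined by a double bond to a terminal methylene carbon, and the two carbons make up a vinyl group. The other molecule, `N[CH:8]=[O:9]`, is formamide. C8 carries one hydrogen and an amino group, and it is joined by a double bond to O9.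

So what has to happen at these four atoms? Take N1 to begin with. It keeps its methyl and hydroxyl groups, and its partner changes: N1-C7 breaks and N1-C8 forms. Where does the vinyl group go? It goes to the oxygen of formamide: C7-O9 forms. C8-O9 drops to a single bond. The vinyl group thus changes its anchor from nitrogen to oxygen, and its double bond stands in the product as it stands in the reactant. What shape do the reacting atoms take at the saddle point? N1, C7, O9 and C8 form a ring of four atoms there.

And what is new in the product, `C=[CH:7][O:9][C@H:8](N)[N:1](C)O`? C8 is now a stereocentre as drawn, bearing hydrogen, the amino group, N1 and O9, and O9 is the oxygen of a vinyl ether.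

Both barriers are electronic energies in the gas phase, counted from the separated molecules, on geometries from B3LYP-D3(BJ)/def2-SVP. At M06-2X/def2-TZVP this step's barrier is 50.7 kcal/mol, at ωB97M-V/def2-TZVP 50.2 kcal/mol: a move by -0.5 kcal/mol. Its class, 121 steps computed alike, has a median of -1.0 kcal/mol for that change, with eight of ten from -2.4 kcal/mol to -0.1 kcal/mol: this step lies inside that span. For a next step of this class computed alike: add the class's median to the barrier at M06-2X/def2-TZVP and allow for 1.4 kcal/mol: in eight of ten or more of these steps the sum lay that near the barrier at ωB97M-V/def2-TZVP. On this step itself 50.7 kcal/mol with the median added gives 49.7 kcal/mol, 0.5 kcal/mol from the 50.2 kcal/mol at ωB97M-V/def2-TZVP: within that allowance; taken as it is, the barrier at M06-2X/def2-TZVP misses that at ωB97M-V/def2-TZVP by 0.5 kcal/mol; this step is one of the 121 steps counted.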